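Which groups sit at the reacting atoms of `COC(=O)[N-:2][N+:7](C)=[CH2:8].Fc1cccc([C:5]#[CH:3])c1>>COC(=O)[N:2]1[N:7](C)[CH2:8][C:5](c2cccc(F)c2)=[CH:3]1`? In the molecule with two nitrogens, N2 carries the formal negative charge and a methoxycarbonyl group, and it is bonded to N7. N7 carries the formal positive charge and a methyl group, and it is double-bonded to C8, a methylene end with two hydrogens. In the alkyne `[CH:3]#[C:5]c1cccc(F)c1`, C5 and C3 are the two ends of the carbon-carbon triple bond. C5 bears a phenyl ring with fluorine meta to the alkyne, and C3 bears one hydrogen.

As drawn, from left to right, this step is a 1,3-dipolar cycloaddition of an azomethine imine to an alkyne.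

Which end of the alkyne meets which end of the other molecule? As drawn, two bonds form. C8-C5 forms between the methylene end and the alkyne carbon that bears the aryl ring. N2-C3 forms between the negatively charged nitrogen and the alkyne carbon that bears the hydrogen.

What becomes of the multiple bonds? C8-N7 drops to a single bond. C5-C3, drawn triple in the alkyne, is drawn double in the product.

What is new in the product? It holds a five-membered ring of two nitrogens and three carbons, and both nitrogens are formally neutral. The ring has one double bond, and the fluorophenyl group and the hydrogen stand on its two carbons.

Barriers from the separated molecules, in electronic energy, in the gas phase, on geometries optimised at B3LYP-D3(BJ)/def2-SVP.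

This step's barrier is 5.4 kcal/mol at B3LYP-D3(BJ)/def2-SVP and 9.0 kcal/mol at B3LYP-D3(BJ)/def2-TZVP: it moves by +3.6 kcal/mol.

The moves of 392 steps computed alike in its class have the median +4.2 kcal/mol; between +3.2 kcal/mol and +5.2 kcal/mol fall eight of ten moves: this step lies inside that span.

The barrier at B3LYP-D3(BJ)/def2-SVP with the class's median added came within 1.0 kcal/mol of the barrier at B3LYP-D3(BJ)/def2-TZVP in eight of ten or more of these steps: allow for as much on a next step of the class.

Before anything is added, this step's two barriers stand 3.6 kcal/mol apart; the class's median added gives a sum of 9.6 kcal/mol, 0.6 kcal/mol away: within the allowance.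

The 392 steps counted include this step.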